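How far along its path does the saddle point of this step lie, and where does that stand among steps of its kind?

Let us begin at the reactant end of the path, where every bond is still as drawn: `CC(=O)[N-:9]/[N+:4](C)=[N:7]/C.c1ccc([C:3]#[CH:5])nc1>>CC(=O)[N:9]1[N:4](C)[N:7](C)[CH:5]=[C:3]1c1ccccn1`. The step drawn here, read from left to right, is a 1,3-dipolar cycloaddition of an azimine to an alkyne.

Take the left-hand molecule atom by atom. It holds a chain of three nitrogens, N9, N4 and N7. N9 carries a formal negative charge and bears an acetyl group, whose carbonyl carbon is bonded directly to N9. N4, in the middle, carries a formal positive charge and a methyl group. N7 carries the other methyl group and is joined to N4 by a double bond. N4-N9 is drawn as a single bond, and it is drawn single in the product too. The two ends of the chain, N9 and N7, are the atoms that take up new partners, and as drawn they differ: one has the acetyl group and the negative charge, the other a methyl group and the double bond.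

The right-hand molecule is a terminal alkyne, and its triple bond joins C3 and C5. C5 is the terminal carbon and bears one hydrogen. C3 bears a pyridine ring, attached through the ring carbon next to the ring nitrogen, so that nitrogen stands two bonds away from C3.

Now pair the ends. N7-C5 forms and N9-C3 forms, so two bonds form, and none of the drawn bonds breaks. The carbon with the hydrogen ends up on the nitrogen with the methyl group, and the carbon with the pyridine ring on the nitrogen with the acetyl group. N7-N4 drops to a single bond, and C5-C3 drops to a double bond. The product is a five-membered ring with three nitrogens in a row and two carbons, and the formal charges of the azimine are gone from its drawing. Every group stays on the atom that bore it: acetyl on N9, methyl on N4 and on N7, hydrogen on C5, pyridine ring on C3. At the saddle point of the step the reacting atoms form a ring of five atoms.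

Counted from the complex of the two partners, the energies are electronic, at B3LYP-D3(BJ)/def2-SVP in the gas phase; how far a bond has come is measured by the share made of its change in Wiberg bond order from end to end of the path. 14.9 kcal/mol is the barrier, -54.1 kcal/mol the reaction energy. The saddle point has N7-C5 at 1.96 Å (bond order 0.42) and N9-C3 at 2.42 Å (bond order 0.19). On the mean the two forming bonds have come 28% of their way at the saddle point; the 158 steps of its class computed alike show a median of 30%, eight of ten between 28% and 32%: this step lies at the lower edge of that span. Halved at the median of their reaction energies, -51.5 kcal/mol, these steps show a median of 29% at the saddle points of the more downhill half and of 30% in the other half: in this class the two halves do not part clearly; this step is of the more downhill half. Beside two other classes computed alike, from the most downhill on, each with its median reaction energy and the median of how far the bonds have come at its saddle points: this step's own class, 158 steps: -51.5 kcal/mol, 30%; 32 steps of the kind a cycloreversion of a primary ozonide to a carbonyl oxide and a carbonyl compound: -10.1 kcal/mol, 54%; 333 steps of the kind a cheletropic loss of carbon monoxide from a cyclic ketone to a diene: +28.4 kcal/mol, 58%.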